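Start with what has to be made and broken in `CO[C:7]1=[CH:1][C:9](=O)[C@@H:5]1C[Si](C)(C)C>>CO/[C:7]([CH:1]=[C:9]=O)=[CH:5]\C[Si](C)(C)C`: C9-C5 breaks, and no bond forms between atoms that were unbonded. Three other bonds change: C9-C1, C7-C5 and C1-C7.

The reactant is a cyclobutenone, a four-membered ring of C7, C1, C9 and C5. C7 bears the methoxy group and is double-bonded to C1, which carries one hydrogen. C9 is the carbonyl carbon. C5 is the saturated ring carbon: it carries one hydrogen and the trimethylsilylmethyl group, and it is the stereocentre of the reactant. The bond that breaks is the ring bond between the carbonyl carbon and this stereocentre.

Once C9-C5 is cut, the ring is open and the carbons form a chain: C5, C7, C1, C9, with the oxygen at the end. The remaining bonds then have to be rewritten along that chain. C7-C5 rises to a double bond. C1-C7 drops to a single bond. C9-C1 rises to a double bond, so C9 ends up doubly bonded to both C1 and its oxygen, and the product is a ketene. All of these changes belong to the same step. The ring is traded for one extra double bond, and no atom enters or leaves.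

C5 is no longer a stereocentre in the product. As drawn, the methoxy oxygen and the methylene carbon of the silyl group stand on the same side of the C7-C5 double bond. The silicon sits one carbon away from C5, and no bond to silicon changes. The carbon-oxygen bond of the carbonyl is drawn double on both sides.

No structure was relaxed in a solvent: each number there rests on single points at the gas-phase geometries and is set against the gas phase; energies are electronic, at B3LYP-D3(BJ)/def2-SVP, the barrier counted from the minimum at the reactant end of the path; 0.5 kcal/mol or less counts as about the same. For this ring opening the calculation finds a barrier of 21.9 kcal/mol in the gas phase. Acetonitrile raises the barrier by 2.3 kcal/mol in the conductor-like model and raises it by 2.5 kcal/mol in SMD. Toluene raises the barrier by 1.2 kcal/mol in the conductor-like model and raises it by 1.7 kcal/mol in SMD. Of the two solvents in the conductor-like model, acetonitrile gives the higher barrier, by 1.1 kcal/mol. The charges are IAO charges. The labelled atoms are the ring carbons C1, C5, C7 and C9 as drawn, and the bonds that change at them are C9-C5, C9-C1, C7-C5 and C1-C7. Signs aside, the labelled atoms bear 0.15 e more charge at the transition state than at the reactant end of the path. Take 100 steps computed alike whose labelled atoms bear over 0.10 e more charge, signs aside, at the transition state: acetonitrile in the conductor-like model lowers the barrier in 64 of them, leaves it about the same in 20 and raises it in 16; this step is among the 16 with the higher barrier; in SMD acetonitrile raises this step's barrier.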